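Two chlorine atoms, one methyl group and one hydrogen are the only substituents on or next to the reacting atoms in the reaction as drawn: `[Cl:2][C:5][Cl:7].C[C:6]#[CH:9]>>C[C:6]1=[CH:9][C@@:5]1([Cl:2])[Cl:7]`. The step drawn here, read from left to right, is an addition of a singlet carbene to an alkyne (a cyclopropene forms).

The carbene partner, `[Cl:2][C:5][Cl:7]`, is dichlorocarbene. Its carbon, C5, has two neighbours, Cl2 and Cl7, and holds no hydrogen. The alkyne partner, `C[C:6]#[CH:9]`, is propyne, and its two reacting atoms are unlike as drawn. C6 is the internal alkyne carbon and bears the methyl group; C9 is the terminal carbon and bears one hydrogen. The methyl carbon carries no label and is attached to C6 alone, so it stands next to the reacting atoms and is not one of them.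

Two bonds form in this step, C5-C9 and C5-C6, and both end on the carbene carbon. No bond breaks as drawn. C9-C6 is a triple bond in the alkyne and a double bond in the product. Cl2-C5 and C5-Cl7 are drawn single on both sides of the arrow, and both chlorine atoms stay on C5. No hydrogen moves: the methyl group keeps its three, and C9 keeps its one. Every atom of the two partners is found again in the one product.

That product, `C[C:6]1=[CH:9][C@@:5]1([Cl:2])[Cl:7]`, holds a ring of three carbon atoms with one double bond in it. The methyl group stands on one end of the double bond, the hydrogen stands on the other, and the two chlorine atoms share the third ring carbon. Counting neighbours gives the same account: C5 has four, namely Cl2, Cl7, C6 and C9; C6 has three, namely the methyl carbon, C9 and C5; C9 has three, namely its hydrogen, C6 and C5.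

The connectivity of the two ends is all that these structures give. How the atoms pass from one end to the other is a matter for the path followed from the saddle point down to both ends.

Counted from the complex of the two partners, the energies are electronic, at B3LYP-D3(BJ)/def2-SVP in the gas phase; how far a bond has come is measured by the share made of its change in Wiberg bond order from end to end of the path. 3.7 kcal/mol is the barrier, -67.1 kcal/mol the reaction energy. The saddle point in numbers: C5-C9 2.54 Å (bond order 0.29) and C5-C6 2.11 Å (bond order 0.30). On the mean the two forming bonds have come 27% of their way at the saddle point; the 45 steps of its class computed alike show a median of 26%, eight of ten between 18% and 31%: this step lies inside that span. Of these steps the half with a reaction energy of -66.8 kcal/mol or under has its saddle points at a median of 26%, the other half at 24%: in this class the two halves do not part clearly; this step is of the more downhill half. Beside two other classes computed alike, from the most downhill on, each with its median reaction energy and the median of how far the bonds have come at its saddle points: this step's class, 45 steps: -66.8 kcal/mol, 26%; a transfer of two hydrogens from formic acid to a carbonyl group, drawn as one step, 66 steps: -17.7 kcal/mol, 42%; an electrocyclic ring opening of a cyclobutenone to a vinylketene, 632 steps: -1.5 kcal/mol, 59%.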